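`N#C[c:3]1[cH:8][cH:6]o[cH:5]1.C1CC1[CH:7]=[O:1]`

The bonds C5-C7 and C6-O1 have to be made in `N#C[c:3]1[cH:8][cH:6]o[cH:5]1.C1CC1[CH:7]=[O:1]>>N#C[C:3]1=[CH:8][C@H:6]2O[C@@H:5]1[C@H:7](C1CC1)[O:1]2`.

The step drawn here, read from left to right, is a hetero-Diels-Alder reaction of a diene with a heterodienophile.

What stands on the left? One molecule is `N#C[c:3]1[cH:8][cH:6]o[cH:5]1`, a furan: a five-membered ring of one oxygen and the carbons C5, C3, C8 and C6. Written with localised bonds, the ring has its double bonds between C5 and C3 and between C8 and C6. C5 and C6 are the two carbons bonded to the ring oxygen. Each carries a hydrogen, as does C8, and C3 carries the cyano group. The other molecule is `[O:1]=[CH:7]C1CC1`, an aldehyde, in which C7 carries a hydrogen and a cyclopropyl group and is double-bonded to O1.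

What stands on the right? There is one molecule, `N#C[C:3]1=[CH:8][C@H:6]2O[C@@H:5]1[C@H:7](C1CC1)[O:1]2`, a bicycle. C5 is now bonded to C7, and C6 to O1. A six-membered ring of C5, C3, C8, C6, O1 and C7 is closed, and the furan oxygen bridges C5 and C6.

What becomes of the double bonds? No drawn connection breaks. C7-O1 drops to a single bond, as do C5-C3 and C8-C6, and C3-C8 rises to a double bond.

What sits at the new centres? C7 bears O1, C5, the cyclopropyl group and a hydrogen. C5, C6 and C7 are each drawn with a defined configuration.

Only the level of the energy changes: the geometries are those of B3LYP-D3(BJ)/def2-SVP; a reaction energy is the difference between the separate, relaxed molecules of the two sides; the energies are electronic, in the gas phase. For this step the calculation gives a reaction energy of 8.4 kcal/mol at B3LYP-D3(BJ)/def2-SVP and of 12.9 kcal/mol at B3LYP-D3(BJ)/def2-TZVP, a shift of +4.5 kcal/mol. Within the class, over 648 counted steps, the median shift is +6.6 kcal/mol, with eight of ten between +4.2 kcal/mol and +7.8 kcal/mol; among those counted, this step lies inside that span. For a further step in this class, the estimate of the reaction energy at B3LYP-D3(BJ)/def2-TZVP is the value at B3LYP-D3(BJ)/def2-SVP plus 6.6 kcal/mol; the margin is 2.4 kcal/mol, that span's farthest reach from its median; the margin tells how well the one level can stand in for the other in this class, not how accurate either is. For this step the rule yields 8.4 kcal/mol plus 6.6 kcal/mol, that is 15.0 kcal/mol, where B3LYP-D3(BJ)/def2-TZVP gives 12.9 kcal/mol; the difference, 2.1 kcal/mol, is inside the margin. This step's reaction energy is better taken from ωB97M-V/def2-TZVP, which on the same geometries gives +4.6 kcal/mol.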